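Two new bonds have to be made in `C/[N+:3]([CH2-:6])=[CH:1]/[C:8](C)=[O:10].CO[C:4]#[C:7]C>>CO[C:4]1=[C:7](C)[CH2:6][N:3](C)[C@@H:1]1[C:8](C)=[O:10]`, C1-C4 and C6-C7, and none is drawn as broken. On the left, N3 carries the formal positive charge and a methyl group, C6 is a methylene end with the formal negative charge, and C1 bears the acetyl group, whose carbonyl is C8-O10. In the second molecule C4 carries the methoxy group and C7 a methyl group. C1-C4 therefore joins the acetyl-bearing carbon to the methoxy-bearing one, and C6-C7 joins the methylene end to the methyl-bearing carbon. A ring of five atoms closes: C1, C4, C7, C6 and N3. C4-C7, drawn triple in `CC#COC`, is drawn double in `COC1=C(C)CN(C)[C@@H]1C(C)=O`, and C1-N3 goes from double to single. As drawn, from left to right, this step is a 1,3-dipolar cycloaddition of an azomethine ylide to an alkyne.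

The saddle point and the minima on both sides were optimised at B3LYP-D3(BJ)/def2-SVP in the gas phase, and every other level here is a single point on those geometries. How high is the barrier at the level of the geometry? What does each of the other levels give, and how large is the difference from that starting number?

Energies are given in electronic energy at B3LYP-D3(BJ)/def2-SVP in the gas phase and a barrier is counted from the separated molecules, unless something else is named. The calculation gives the step a 3.7 kcal/mol barrier in electronic energy above the separated molecules at B3LYP-D3(BJ)/def2-SVP in the gas phase. The first single point yields a 12.7 kcal/mol barrier in electronic energy above the separated molecules at B3LYP/def2-SVP//B3LYP-D3(BJ)/def2-SVP in the gas phase. The next two levels share a functional and differ in basis set. One of them gives a 6.1 kcal/mol barrier in electronic energy above the separated molecules at M06-2X/6-311+G(d,p)//B3LYP-D3(BJ)/def2-SVP in the gas phase. Its partner gives a 7.9 kcal/mol barrier in electronic energy above the separated molecules at M06-2X/def2-TZVP//B3LYP-D3(BJ)/def2-SVP in the gas phase. The last two levels form another such pair. Here the step has a 6.1 kcal/mol barrier in electronic energy above the separated molecules at ωB97X-D/def2-SVP//B3LYP-D3(BJ)/def2-SVP in the gas phase. The final level assigns it a 9.4 kcal/mol barrier in electronic energy above the separated molecules at ωB97X-D/def2-TZVP//B3LYP-D3(BJ)/def2-SVP in the gas phase.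

What of the whole step, from the separate molecules to the ring? The optimised structures have a reaction energy that comes to -75.8 kcal/mol in electronic energy between the separate, relaxed molecules of the two sides at B3LYP-D3(BJ)/def2-SVP in the gas phase. The first single point yields a reaction energy that comes to -66.7 kcal/mol in electronic energy between the separate, relaxed molecules of the two sides at B3LYP/def2-SVP//B3LYP-D3(BJ)/def2-SVP in the gas phase. The next pair opens with a reaction energy that comes to -75.5 kcal/mol in electronic energy between the separate, relaxed molecules of the two sides at M06-2X/6-311+G(d,p)//B3LYP-D3(BJ)/def2-SVP in the gas phase. Its second member gives a reaction energy that comes to -72.9 kcal/mol in electronic energy between the separate, relaxed molecules of the two sides at M06-2X/def2-TZVP//B3LYP-D3(BJ)/def2-SVP in the gas phase. The last pair opens with a reaction energy that comes to -84.6 kcal/mol in electronic energy between the separate, relaxed molecules of the two sides at ωB97X-D/def2-SVP//B3LYP-D3(BJ)/def2-SVP in the gas phase. It closes with a reaction energy that comes to -77.3 kcal/mol in electronic energy between the separate, relaxed molecules of the two sides at ωB97X-D/def2-TZVP//B3LYP-D3(BJ)/def2-SVP in the gas phase.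

Now the barriers again, each set against the level of the geometry. What part does the dispersion term play there? At B3LYP-D3(BJ)/def2-SVP, in electronic energy, the D3(BJ) dispersion term lowers the barrier, counted from the separated molecules, by 9.0 kcal/mol. The next pair of levels comes in the order used above. For its opening member, in electronic energy in the gas phase, the change from B3LYP-D3(BJ)/def2-SVP to M06-2X/6-311+G(d,p)//B3LYP-D3(BJ)/def2-SVP raises the barrier, counted from the separated molecules, by 2.4 kcal/mol. For its second member, in electronic energy in the gas phase, the change from B3LYP-D3(BJ)/def2-SVP to M06-2X/def2-TZVP//B3LYP-D3(BJ)/def2-SVP raises the barrier, counted from the separated molecules, by 4.2 kcal/mol. The last pair remains. For its opening member, in electronic energy in the gas phase, the change from B3LYP-D3(BJ)/def2-SVP to ωB97X-D/def2-SVP//B3LYP-D3(BJ)/def2-SVP raises the barrier, counted from the separated molecules, by 2.4 kcal/mol. For the final level, in electronic energy in the gas phase, the change from B3LYP-D3(BJ)/def2-SVP to ωB97X-D/def2-TZVP//B3LYP-D3(BJ)/def2-SVP raises the barrier, counted from the separated molecules, by 5.7 kcal/mol.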